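`N[C:5]([C:8](=[O:9])[NH2:6])=[C:3](N)N`

Two bonds have to change partners before anything else can be said: C3-N6 forms and C8-N6 breaks. In `N[C:5]([C:8](=[O:9])[NH2:6])=[C:3](N)N` the amino group N6 is attached to the carbonyl carbon C8, which carries O9 and is joined to C5. In `N[C:5](=[C:8]=[O:9])[C:3](N)(N)[NH2:6]` the same nitrogen is attached to C3, and C3 now holds three amino groups. As drawn, C5-C3 drops to a single bond, while C8-C5 rises to a double bond. The atoms C3, C5, C8 and N6 are the ones involved, and at the saddle point the reacting atoms form a ring of four atoms.

What has to be known before a barrier can be quoted? The convention has to be fixed, and here barriers are counted from the minimum at the reactant end of the path; unless something else is named they are given in electronic energy, in the gas phase, at B3LYP-D3(BJ)/def2-SVP. The saddle point and the minima on both sides of it were optimised at B3LYP-D3(BJ)/def2-SVP; every other level enters as a single point on those geometries.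

How firmly does the number stand when the level is changed? Which way does it move, and by how much? The sceptic asks for the shifts and only then for the heights. Take the same basis set to begin with: going from B3LYP-D3(BJ)/def2-SVP to B3LYP/def2-SVP//B3LYP-D3(BJ)/def2-SVP, in electronic energy in the gas phase, moves the barrier, counted from the minimum at the reactant end of the path, by 0.0 kcal/mol, which counts as about the same. Then change to the remaining level: going from B3LYP-D3(BJ)/def2-SVP to M06-2X/def2-TZVP//B3LYP-D3(BJ)/def2-SVP, in electronic energy in the gas phase, lowers the barrier, counted from the minimum at the reactant end of the path, by 1.4 kcal/mol.

How high, then, is the climb itself at each of the three? The calculation gives the heights in the same order of levels: on the geometries optimised at B3LYP-D3(BJ)/def2-SVP, the saddle point's and those of the minima on both sides, the barrier in electronic energy above the minimum at the reactant end of the path in the gas phase comes to 53.2 kcal/mol at B3LYP-D3(BJ)/def2-SVP, 53.2 kcal/mol at B3LYP/def2-SVP and 51.8 kcal/mol at M06-2X/def2-TZVP.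

What does the step cost between its two end points? At the level of the geometries the calculation gives a reaction energy in electronic energy between the minima at the two ends of the path at B3LYP-D3(BJ)/def2-SVP in the gas phase that comes to 40.1 kcal/mol. The next level gives a reaction energy in electronic energy between the minima at the two ends of the path at B3LYP/def2-SVP//B3LYP-D3(BJ)/def2-SVP in the gas phase that comes to 40.4 kcal/mol. The remaining level gives a reaction energy in electronic energy between the minima at the two ends of the path at M06-2X/def2-TZVP//B3LYP-D3(BJ)/def2-SVP in the gas phase that comes to 35.4 kcal/mol.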